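The cyclopentyl member is drawn as `C[C:2]#[CH:3].C1CCC([S:5][OH:7])C1>>C/[CH:2]=[CH:3]/[S@:5](C1CCCC1)=[O:7]`, and the cyclopropyl member as `C[C:2]#[CH:3].C1CC1[S:5][OH:7]>>C/[CH:2]=[CH:3]/[S@:5](C1CC1)=[O:7]`. One class holds both reactions shown: taken from left to right as drawn, either one is a syn addition of a sulfenic acid to an alkyne over five centres, giving the vinyl sulfoxide. Both the cyclopentyl member and the cyclopropyl member have the same alkyne on the left-hand side: propyne, with a methyl group on C2 and a terminal hydrogen on C3, joined by the C2-C3 triple bond. The second molecule on the left-hand side of each member is a sulfenic acid, in which S5 is singly bonded to O7 and O7 carries H7. The right-hand side of each member is one molecule, a vinyl sulfoxide. Its new bonds are C2-H7 and C3-S5; O7-H7 is gone, so O7 is bonded to S5 alone. C2-C3 is drawn double on the right-hand side, and the sulfur-oxygen bond, single on the left-hand side, is drawn double there too. The one group that is changed stands on S5: a cyclopentyl ring of five carbons in the cyclopentyl member, a cyclopropyl ring of three carbons in the cyclopropyl member. On both sides of each reaction, one ring carbon of this group is bonded directly to S5, so the group sits on an atom whose bonds change. Only the medium changes; the reaction energies stay electronic and at B3LYP-D3(BJ)/def2-SVP; in the solvent model no structure is relaxed again: reactants and products stand as optimised in the gas phase; right-hand side less left-hand side, taken between the separate, relaxed molecules of the two sides: that is either member's reaction energy; lower means further towards the negative; at 1.0 kcal/mol or less apart, two reaction energies are too close to call. For the reaction energy in the gas phase the calculation returns -27.7 kcal/mol for the cyclopentyl member and -26.3 kcal/mol for the cyclopropyl member: a difference of 1.4 kcal/mol, and the cyclopentyl member lies lower. The cyclopentyl member has a reaction energy of -26.5 kcal/mol in a conductor-like polarizable continuum model of acetonitrile, the cyclopropyl member one of -24.9 kcal/mol; the difference comes to 1.6 kcal/mol, and the lower value belongs to the cyclopentyl member. Subtracting the cyclopentyl member's reaction energy from the cyclopropyl member's gives the energy of a formal exchange: the cyclopropyl member's reaction forwards, the cyclopentyl member's backwards. From the gas phase to the conductor-like model of acetonitrile, +1.2 kcal/mol is the shift of the cyclopentyl member's reaction energy and +1.4 kcal/mol that of the cyclopropyl member's; the difference reads +1.4 kcal/mol in the gas phase and +1.6 kcal/mol in the conductor-like model of acetonitrile and so changes by 0.2 kcal/mol. For this class the count runs over 279 pairs, which draw on 200 reactions: signs aside, the median is 0.9 kcal/mol for a reaction energy's shift and 0.5 kcal/mol for a difference's change, and 1.0 kcal/mol bounds the change in eight pairs out of ten; for the 191 pairs that can be ranked in the gas phase, the ranking in the conductor-like model of acetonitrile is the same in 176, reversed in none and too close to call in 15; this pair is one of the pairs counted for the class. For a pair of the class that was not counted, the difference in the gas phase serves as the estimate in the conductor-like model of acetonitrile, to within 1.0 kcal/mol eight times out of ten; the ranking is kept in 176 of 191 ranked pairs; a difference changes by 0.5 kcal/mol in the median, a reaction energy on its own shifts by 0.9 kcal/mol: more, though not twice as much; what is measured is the change of medium, not the error of the continuum model. The rule, applied to this pair, misses by 0.2 kcal/mol, within the 1.0 kcal/mol allowed; in the gas phase as in the conductor-like model of acetonitrile, the lower reaction energy belongs to the cyclopentyl member.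

How often such an estimate holds was counted on some computed cases of the class; for further cases it may hold less often.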